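In the reaction as drawn, `C=C(C[CH2:2][CH:5]([NH2:7])[NH2:6])C(C)=O>>[NH2+:7]=[C-:5][NH2:6].C=C(C[CH3:2])C(C)=O`, C5 bears two amino groups, at N6 and N7, as well as the hydrogen H5, and its remaining bond runs to the methylene carbon C2. A carbon-hydrogen bond forms, a carbon-carbon bond breaks, a carbon-hydrogen bond breaks and a carbon-nitrogen single bond becomes a double bond: this step and the other members of its class, steps that start from one molecule, taken from two public data sets and computed anew, share this pattern of bonds. For the class it counts which bonds change and which of them share an atom, nothing else in the molecule; no member has more than 10 non-hydrogen atoms. The reactant, `C=C(C[CH2:2][CH:5]([NH2:7])[NH2:6])C(C)=O`, is one open-chain molecule, and C5 is its terminal carbon. C2 carries two hydrogens and is bonded to C5 on one side and to a further methylene group on the other. That methylene group joins the chain to an alkene carbon, which bears a terminal methylene group and an acetyl group. The carbonyl carbon of that acetyl group is bonded directly to the alkene carbon. Neither of these groups is bonded to a reacting atom: one methylene group lies between C2 and the alkene carbon. H5 is bonded to C5 in the reactant and to C2 in the product: C5-H5 breaks and C2-H5 forms. In the same step C5-C2 breaks, which cuts the chain between these two carbons and gives two molecules. C5-N7 rises to a double bond. At the saddle point C2, H5 and C5 form a three-membered ring, and N6 and N7 lie outside it. In `[NH2:6][C-:5]=[NH2+:7]`, C5 is bonded to N6 and N7 alone, with neither hydrogen nor carbon on it; it carries a formal negative charge, and N7 a formal positive charge. In `C=C(C[CH3:2])C(C)=O`, C2 is the carbon of a terminal methyl group, and H5 is its new hydrogen. Measured from the minimum at the reactant end of the path, the two barriers share one level, B3LYP-D3(BJ)/def2-SVP in the gas phase, which also gave geometries and harmonic frequencies; in this class one molecule passes through the saddle point. No vibration is ever at rest; what all of them keep at absolute zero is the zero-point energy, and its change enters the barrier. The electronic barrier of this step, 64.9 kcal/mol, becomes 59.9 kcal/mol with zero-point energy: the correction amounts to -5.0 kcal/mol. 89 of this class's steps give a median correction of -5.0 kcal/mol; their middle four fifths span -5.6 kcal/mol to -4.2 kcal/mol; the step told here lies inside that range. An estimate for a further step of the class: its electronic barrier with 5.0 kcal/mol taken off, give or take 0.8 kcal/mol; at least four counted steps in five bear that out. Here: 64.9 kcal/mol less 5.0 kcal/mol leaves 59.9 kcal/mol, against 59.9 kcal/mol computed: 0.0 kcal/mol apart, inside the margin. With the geometries unchanged, a better level, ωB97M-V/def2-TZVP, gives this step an electronic barrier of 74.2 kcal/mol.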